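`C[C@@:3]12[N:7]=[N:8][C@@H:5]([N:11]=[N:4]1)[C:10](C)=[CH:6]2`

In the bicyclic reactant, the bridgehead C3 carries a methyl group and the bridgehead C5 a hydrogen. Bonded to C5 stands C10 with a second methyl group, and bonded to C3 stands C6 with a hydrogen; C6 and C10 are joined by a carbon-carbon double bond. Two azo bridges span C3 and C5: one through N7 and N8, the other through N4 and N11. The step as drawn is `C[C@@:3]12[N:7]=[N:8][C@@H:5]([N:11]=[N:4]1)[C:10](C)=[CH:6]2>>C[c:3]1[n:7][n:8][cH:5][c:10](C)[cH:6]1.[N:11]#[N:4]`. The step drawn here, read from left to right, is a retro-Diels-Alder loss of dinitrogen from the bicyclic adduct of an azine and an alkyne. Two bonds break, C3-N4 and N11-C5, and N4 leaves with N11 as dinitrogen, while the remaining atoms stay as a six-membered ring.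

The forecaster reasoned that the ring would gain delocalization across six atoms. It reasoned that the departing fragment would gain a very strong triple bond. Both gains should push the reaction energy strongly negative. The forecaster argued that radical-like character at C3 and C5 would be stabilized by the neighbouring azo and alkene pi systems. It thought that the saddle point would already feel much of the stabilization of the forming ring. Both effects should ease the loss of dinitrogen.

How high is the barrier, then? Unless something else is named, an energy here is an electronic energy at ωB97M-V/def2-TZVP on geometries from B3LYP-D3(BJ)/def2-SVP in the gas phase and a barrier is counted from the reactant at its lowest located minimum. The calculation gives a barrier that comes to 2.1 kcal/mol in electronic energy above the reactant at its lowest located minimum at ωB97M-V/def2-TZVP//B3LYP-D3(BJ)/def2-SVP in the gas phase. The blind forecast of 14.0 kcal/mol for the barrier in electronic energy above the reactant at its lowest located minimum at ωB97M-V/def2-TZVP//B3LYP-D3(BJ)/def2-SVP in the gas phase was 11.9 kcal/mol too high. Starting the count at the path's own end gives a barrier that comes to 2.1 kcal/mol in electronic energy above the minimum at the reactant end of the path at ωB97M-V/def2-TZVP//B3LYP-D3(BJ)/def2-SVP in the gas phase.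

Other levels on the same geometries come next. Across them, the barrier in electronic energy above the reactant at its lowest located minimum in the gas phase, always with the saddle point and the minima on both sides as optimised at B3LYP-D3(BJ)/def2-SVP, comes to 1.1 kcal/mol at B3LYP-D3(BJ)/def2-SVP, 1.1 kcal/mol at B3LYP-D3(BJ)/6-31G(d), 1.9 kcal/mol at M06-2X/6-31G(d) and 2.1 kcal/mol at ωB97M-V/def2-TZVP. Taken one at a time, from B3LYP-D3(BJ)/def2-SVP to B3LYP-D3(BJ)/6-31G(d)//B3LYP-D3(BJ)/def2-SVP the barrier, counted from the reactant at its lowest located minimum, moves by 0.0 kcal/mol: the two values count as about the same; both barriers are in electronic energy in the gas phase. With B3LYP-D3(BJ)/def2-SVP as the reference, M06-2X/6-31G(d)//B3LYP-D3(BJ)/def2-SVP moves the barrier, counted from the reactant at its lowest located minimum, by no more than 0.8 kcal/mol, in electronic energy in the gas phase: the two values count as about the same.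

Solvent models come last. For acetonitrile, the barrier, counted from the reactant at its lowest located minimum, moves by 0.1 kcal/mol on the way from the gas phase into a conductor-like polarizable continuum model of acetonitrile, at B3LYP-D3(BJ)/def2-SVP, in electronic energy: the two values count as about the same, and the barrier, counted from the reactant at its lowest located minimum, moves by 0.3 kcal/mol on the way from the gas phase into the SMD (solvation model based on density) continuum model of acetonitrile, at B3LYP-D3(BJ)/def2-SVP, in electronic energy: the two values count as about the same. For toluene, the barrier, counted from the reactant at its lowest located minimum, moves by 0.1 kcal/mol on the way from the gas phase into a conductor-like polarizable continuum model of toluene, at B3LYP-D3(BJ)/def2-SVP, in electronic energy: the two values count as about the same, and the barrier, counted from the reactant at its lowest located minimum, moves by 0.1 kcal/mol on the way from the gas phase into the SMD (solvation model based on density) continuum model of toluene, at B3LYP-D3(BJ)/def2-SVP, in electronic energy: the two values count as about the same.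

Where the step leads is the last question. The path shows a reaction energy of -62.1 kcal/mol in electronic energy between the minima at the two ends of the path at B3LYP-D3(BJ)/def2-SVP in the gas phase. The step has a reaction energy of -63.2 kcal/mol in electronic energy between the minima at the two ends of the path at ωB97M-V/def2-TZVP//B3LYP-D3(BJ)/def2-SVP in the gas phase. The same step comes with a reaction energy of -61.2 kcal/mol in electronic energy between the separate, relaxed molecules of the two sides at ωB97M-V/def2-TZVP//B3LYP-D3(BJ)/def2-SVP in the gas phase. The blind forecast of -65.0 kcal/mol for the reaction energy in electronic energy between the separate, relaxed molecules of the two sides at ωB97M-V/def2-TZVP//B3LYP-D3(BJ)/def2-SVP in the gas phase was 3.8 kcal/mol too low.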